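Start with the groups on the reacting atoms in `Cl[C:5]1=[CH:4][CH:1]=[CH:2]CC1.N#C[C:6]#[C:9]C#N>>N#C[C:6]1=[C:9](C#N)[C@@H:2]2CC[C@@:5]1(Cl)[CH:4]=[CH:1]2`: chlorine sits on C5 at one end of the diene, a hydrogen on C2 at the other end, and a cyano group on each of the alkyne carbons C6 and C9. The step drawn here, read from left to right, is a Diels-Alder reaction with an alkyne as the dienophile. The left side holds two molecules. One is a chlorocyclohexadiene, a six-membered carbon ring with double bonds between C5 and C4 and between C1 and C2, closed by two methylene groups. The other is dicyanoacetylene, with a triple bond between C6 and C9. The right side holds one molecule, a bicyclic compound with three two-carbon bridges between the bridgehead carbons C5 and C2: C4 and C1 make one bridge, C6 and C9 another, and the two methylene groups the third. Two bonds form, C5-C6 and C2-C9, each joining an end of the diene to an alkyne carbon. C5-C4 drops to a single bond, and so does C1-C2. C4-C1, single in the diene, rises to a double bond. C6-C9 is drawn triple in the alkyne and double in the product. The two ends of the diene differ, while the two alkyne carbons are alike as drawn, and swapping the pairing of the ends gives the same product. Both reaction energies are taken between the separate, relaxed molecules of the two sides, the reactant side's energy being taken off the product side's; a single level serves throughout, B3LYP-D3(BJ)/def2-SVP in the gas phase, for geometries and harmonic frequencies too; throughout this class two molecules become one. In electronic energy the reaction energy is -51.1 kcal/mol, with zero-point energy -47.4 kcal/mol: this step's correction comes to +3.7 kcal/mol. Zero-point energy is what vibrations hold even at absolute zero; where two molecules join, part of their translation and rotation turns into new vibrations, which add to the product side's zero-point energy. Across all classes, over 22,029 computed steps in which two molecules become one (none larger than 28 non-hydrogen atoms), the median of the corrections is +4.5 kcal/mol and four in five fall between +3.4 kcal/mol and +5.6 kcal/mol; where no class is known, add 4.5 kcal/mol to the electronic reaction energy and keep a margin of 1.1 kcal/mol. That margin comes from the classes counted, most of them cycloadditions, and holds less often outside them. For the 121 steps counted in this class alone the correction has a median of +4.5 kcal/mol and spans +3.7 kcal/mol to +5.2 kcal/mol in four cases of five; the step told here stands at the lower end of that range. The reaction energy with zero-point energy of a further step of this class is estimated by its electronic reaction energy plus 4.5 kcal/mol, the margin being 0.8 kcal/mol (how far that range reaches from its median); the margins told here describe the correction's spread, not the reaction energy's accuracy. For this step the count of molecules alone leads to -46.6 kcal/mol, the calculation to -47.4 kcal/mol: a gap of 0.8 kcal/mol, inside the count's margin of 1.1 kcal/mol. Worked with the class's median, -51.1 kcal/mol plus 4.5 kcal/mol comes to -46.6 kcal/mol, 0.8 kcal/mol from the computed -47.4 kcal/mol, inside the class's margin of 0.8 kcal/mol; the two estimates are equally close.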